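Which bonds change between which atoms in `FC(F)(F)[C:3]1=[C:5](c2ccccc2)[CH2:4][N:6]=[N:7][CH2:1]1>>FC(F)(F)[C:3]([C:5](c1ccccc1)=[CH2:4])=[CH2:1].[N:6]#[N:7]`, and what barrier does the step carry?

The reactant `FC(F)(F)[C:3]1=[C:5](c2ccccc2)[CH2:4][N:6]=[N:7][CH2:1]1` holds a ring of six atoms, four carbons and two nitrogens. C3 bears a trifluoromethyl group and C5 a phenyl group, and these two carbons share a double bond, with no hydrogen on either. C1 is a methylene group joined to C3 and N7, and C4 is a methylene group joined to C5 and N6. N6 and N7 share a double bond, and each nitrogen has one carbon neighbour and no hydrogen.

The step drawn here, read from left to right, is a retro-Diels-Alder loss of dinitrogen from a 3,6-dihydropyridazine to a diene.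

The step takes one molecule to two. The two bonds that break are C4-N6 and C1-N7, and with them the ring opens at both methylene carbons. N6 and N7 leave as `[N:6]#[N:7]`, and N7-N6 rises to a triple bond. The other product, `[CH2:4]=[C:5]([C:3](=[CH2:1])C(F)(F)F)c1ccccc1`, is an open chain of the four carbons in the order C1, C3, C5, C4. C3-C1 rises to a double bond, C4-C5 rises to a double bond, and C3-C5 drops to a single bond. C1 and C4 are now terminal methylene ends, each bonded to one carbon only.

Each barrier stands above the reactant at its lowest located minimum; the structures are the gas-phase ones throughout, and a solvent model is laid on them in single-point calculations; one level serves throughout, B3LYP-D3(BJ)/def2-SVP, and the energies are electronic. This step's barrier stands at 10.9 kcal/mol in the gas phase and at 12.7 kcal/mol in a conductor-like polarizable continuum model of acetonitrile, and the shift is +1.8 kcal/mol. With 345 steps of this class counted, a median shift of +1.9 kcal/mol is found, and a span of +0.8 kcal/mol to +2.3 kcal/mol for eight of ten; this step is one of the counted; it lies within that span. Should a further step of the class come up, its barrier in the gas phase plus 1.9 kcal/mol stands for the one in the conductor-like model of acetonitrile, the margin being 1.1 kcal/mol (so far does the span reach from its median); no error of a continuum model is in that margin, only the spread of the shift; with 1.1 kcal/mol of margin on 1.9 kcal/mol, eight cases of ten share the sign of the shift, while its size runs from +0.8 kcal/mol to +2.3 kcal/mol. Taking this step as the case, 10.9 kcal/mol plus 1.9 kcal/mol is 12.8 kcal/mol; the calculation in the conductor-like model of acetonitrile gives 12.7 kcal/mol, and that leaves 0.1 kcal/mol, inside the margin; without the 1.9 kcal/mol of the rule the gap is 1.8 kcal/mol.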